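Look at the starting structure, `N#C[C:5]1(C#N)[CH2:9][N:1]1c1ccc(Br)cc1`. You have a three-membered ring of one nitrogen and two carbons. C5 carries two cyano groups, C9 is a methylene carbon, and N1 carries a bromophenyl ring. Now put the product beside it: `N#C[C:5]1(C#N)[CH2:9][N:1]1c1ccc(Br)cc1>>N#C[C-:5](C#N)[N+:1](c1ccc(Br)cc1)=[CH2:9]`. The step drawn here, read from left to right, is a ring opening of an aziridine to an azomethine ylide.

What has to happen? C5-C9 breaks, the ring opens, and N1-C9 gains double-bond character. In the drawn product, N1 has a positive formal charge and C5 a negative one, with both cyano groups still on it. That leaves you some open questions. How far has C5-C9 stretched at the saddle point? How much double-bond character has N1-C9 picked up there? Does negative charge already gather on C5? And how high is the climb?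

Take the bonds in turn. Bond orders are Wiberg bond orders in the IAO basis and charges are IAO charges, at B3LYP-D3(BJ)/def2-SVP. Start with the bond that breaks: the calculation has C5-C9 at 1.52 Å at the reactant end of the path and C5-C9 at 2.01 Å at the transition state. How far is that in bond order? The ring bond now carries a bond order of 0.51 for C5-C9, and C5-C9 stands at 58% of its change in bond order. On the nitrogen side, the optimised structure has a bond order of 1.23 for N1-C9. What about C5 itself? Its computed charges are 0.05 e on C5 at the reactant end of the path and -0.03 e on C5 at the transition state.

Where does this structure stand on the way from ring to ylide? The path runs in one stage, and the saddle point is central.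

How high is it, then? Barriers are counted from the minimum at the reactant end of the path; unless something else is named they are given in electronic energy, in the gas phase, at ωB97M-V/def2-TZVP//B3LYP-D3(BJ)/def2-SVP. From there the calculation arrives at a 32.6 kcal/mol barrier in electronic energy above the minimum at the reactant end of the path at ωB97M-V/def2-TZVP//B3LYP-D3(BJ)/def2-SVP in the gas phase. What does a continuum medium do to that climb? Going from the gas phase to the SMD (solvation model based on density) continuum model of acetonitrile at B3LYP-D3(BJ)/def2-SVP, in electronic energy, lowers the barrier, counted from the reactant at its lowest located minimum, by 1.8 kcal/mol. And where does the step end? It closes with a 7.1 kcal/mol reaction energy in electronic energy between the minima at the two ends of the path at ωB97M-V/def2-TZVP//B3LYP-D3(BJ)/def2-SVP in the gas phase.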